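`CCN1[CH2:9][CH:6]=[CH:4][CH2:8]1`

I start with what sits where. The ring has five atoms: the nitrogen, C9, C6, C4 and C8. The nitrogen carries the ethyl group and stands between C9 and C8. C9 holds H9 and C8 holds H8, and each of these two carbons also bears a second, unnamed hydrogen. C6 and C4 share the double bond, with C6 joined to C9 and C4 joined to C8.

Here is the step as drawn: `CCN1[CH2:9][CH:6]=[CH:4][CH2:8]1>>CCn1[cH:9][cH:6][cH:4][cH:8]1.[H][H]`.

As drawn, from left to right, this step is a loss of dihydrogen from a five-membered ring (a 1,4-elimination across the ring).

I can read the drawn changes straight off. H9-C9 breaks. C8-H8 breaks. H9-H8 forms. Those are my three bonds to watch.

The forecaster reasoned that the electrons would flow around a closed cycle, so a single saddle with no intermediate should be enough. The forecaster thought the nitrogen should ease the stretch of H9-C9 and C8-H8. The forecaster argued that both would still have to be largely broken before H9-H8 became a real bond, and that this would set the height of the barrier. The forecaster assumed that H9-H8 would be short and strong only near its final length. The forecaster concluded that H9-C9 would change before H9-H8, and that the transition state would be late, past the midpoint toward product.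

Now I follow the path myself. For what comes, the level is B3LYP-D3(BJ)/def2-SVP in the gas phase and the energies are given in electronic energy, unless something else is named; a barrier is counted from the minimum at the reactant end of the path. Also, by bond order is meant the Wiberg bond order in the IAO basis.

I fix my eye on H9-H8, H9-C9 and C8-H8.

4% into the stretch of the path in which the bonds change, the electronic energy at B3LYP-D3(BJ)/def2-SVP in the gas phase stands at 21.9 kcal/mol above the minimum at the reactant end of the path; H9-H8 is 1.67 Å long (bond order 0.05), H9-C9 is 1.19 Å long (0.85), C8-H8 is 1.19 Å long (0.85).

Where does the transition state lie?

The transition state comes at 35% of the stretch of the path in which the bonds change. The blind forecast that the transition state would be late does not hold: judged by how far the bond changes have come, the transition state is central.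

How high is that saddle?

The calculation gives a barrier in electronic energy above the minimum at the reactant end of the path at B3LYP-D3(BJ)/def2-SVP in the gas phase that comes to 45.5 kcal/mol. Beside it stands a barrier in electronic energy above the minimum at the reactant end of the path at ωB97M-V/def2-TZVP//B3LYP-D3(BJ)/def2-SVP in the gas phase that comes to 47.8 kcal/mol. On the height, the blind forecast of 44.0 kcal/mol for the barrier in electronic energy above the minimum at the reactant end of the path at B3LYP-D3(BJ)/def2-SVP in the gas phase was 1.5 kcal/mol too low, which counts as a hit.

Do H9-C9 and H9-H8 change one after the other?

H9-C9 reaches half of its change at 36% of the stretch of the path in which the bonds change, and H9-H8 reaches half of its change at 41% of that stretch. The blind forecast that H9-C9 would change before H9-H8 along the path does not hold: along the path H9-C9 and H9-H8 change together.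

And how do H9-C9 and C8-H8 compare with each other?

Along the path H9-C9 and C8-H8 change together. H9-C9 and C8-H8 are about equally far along at the transition state.

How many stages does the path have?

The blind forecast that the path would run in one stage holds: the path runs in one stage.

I go back to H9-H8 and its two neighbours, H9-C9 and C8-H8, once more.

97% into the stretch of the path in which the bonds change, the electronic energy at B3LYP-D3(BJ)/def2-SVP in the gas phase stands at 14.0 kcal/mol above the minimum at the reactant end of the path; H9-H8 is 0.77 Å long (bond order 0.93), H9-C9 is 2.14 Å long (0.05), C8-H8 is 2.14 Å long (0.05).

The point at 97% of that stretch is not the path's end: its energy stands 12.5 kcal/mol above the minimum at the product end of the path. The step carries a 1.5 kcal/mol reaction energy in electronic energy between the minima at the two ends of the path at B3LYP-D3(BJ)/def2-SVP in the gas phase.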